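The reactant `CCC[C:9]1=[CH:7][CH:2]=[CH:4][C@@H:3]1[B:6](C)C` has a dimethylboryl group on ring carbon C3, which also bears one hydrogen, and an unbranched propyl chain on the neighbouring ring carbon C9, which bears no hydrogen. Product side: `CCC[C@@:9]1([B:6](C)C)[CH:7]=[CH:2][CH:4]=[CH:3]1`. As drawn, from left to right, this step is a [1,5]-sigmatropic shift of a boryl group around a cyclopentadiene ring.

The ring is a carbocycle of five atoms, running C9, C7, C2, C4, C3 and closing back onto C9. In the reactant it holds two double bonds, C9-C7 and C2-C4, linked by the single bond C7-C2, and C3 joins the two ends of that diene as the one saturated ring atom. C3 is a stereocentre as drawn, with hydrogen, boron, C9 and C4 as its four different neighbours. B6 has three carbon neighbours, two methyl groups and C3. C7, C2 and C4 each bear one hydrogen. Neither molecule carries a formal charge, and the two are isomers.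

B6-C9 forms and B6-C3 breaks, one bond of each kind. C3 and C9 are directly bonded, so boron ends up on the ring atom next door. The two methyl groups stay on B6. In the same step C3-C4 rises to a double bond and C7-C2 rises to a double bond, while C9-C7 drops to a single bond and C2-C4 drops to a single bond. New in the product: C9 is the saturated ring atom, bearing the propyl chain and the dimethylboryl group, and C3 keeps its hydrogen as a doubly bonded ring carbon. The ring stays five-membered, and its diene now runs C7, C2, C4, C3.

Barriers from the reactant at its lowest located minimum, in electronic energy, in the gas phase, on geometries optimised at B3LYP-D3(BJ)/def2-SVP. +0.9 kcal/mol: by so much this step's barrier moves from M06-2X/def2-TZVP, 5.7 kcal/mol, to ωB97M-V/def2-TZVP, 6.6 kcal/mol. Among the 44 steps of its class computed alike the median move is +0.6 kcal/mol; between 0.0 kcal/mol and +0.9 kcal/mol lie eight of ten: this step lies at the upper edge of that span. In eight of ten or more of these steps the class's median, added to the barrier at M06-2X/def2-TZVP, gave the barrier at ωB97M-V/def2-TZVP to within 0.6 kcal/mol: on a next step of the class computed alike allow for that much. This step's own sum, 6.3 kcal/mol, misses its barrier at ωB97M-V/def2-TZVP by 0.3 kcal/mol: within the allowance; with nothing added the two barriers lie 0.9 kcal/mol apart; this step is itself among the 44 steps counted.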